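The first partner, `CC[C:6](C)=[N+:7]=[N-:8]`, carries an ethyl and a methyl group on C6. C6 is drawn with a double bond to N7, which bears the formal positive charge, and N7 is drawn with a double bond to the terminal N8, which bears the formal negative charge. The second partner, `COC(=O)[CH:1]=[CH2:4]`, has the methyl ester group on C1, while C4 is an unsubstituted methylene end.

The product is `CC[C@@:6]1(C)[N:7]=[N:8][CH2:4][C@@H:1]1C(=O)OC`. Two bonds form: C6-C1 is a new bond between the two substituted carbons, and N8-C4 is a new bond between the terminal nitrogen and the methylene end. In the drawn structures C6-N7 drops to a single bond and C1-C4 drops to a single bond. The ring of the product has five members, and both C6 and C1 are stereocentres in it.

Three things are open. How high is the climb? Where on the path does the transition state lie? How far has each of the two new bonds come at the points along the way?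

Some conventions are needed for the walk from the reactant end to the product end. For the energies, the level is B3LYP-D3(BJ)/def2-SVP in the gas phase and the energies are given in electronic energy, unless something else is named; a barrier is counted from the complex of the two partners. For the bonds, by bond order is meant the Wiberg bond order in the IAO basis, by charge the IAO charge.

The two contacts to watch are the one between the carbons that carry the alkyl groups and the ester group, and the one between the terminal nitrogen and the methylene end. On the way up, at 23% of the stretch of the path in which the bonds change the electronic energy at B3LYP-D3(BJ)/def2-SVP in the gas phase is 7.8 kcal/mol above the complex of the two partners, with C6-C1 at 2.53 Å (bond order 0.13), N8-C4 at 2.33 Å (0.19).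

How many stages does the path have? According to the calculation, the path runs in one stage. At the saddle point the reacting atoms form a ring of five atoms, with the ester carbonyl group s-cis to the reacting C1-C4 double bond.

Where is the top? In the computed profile the transition state comes at 42% of the stretch of the path in which the bonds change. As for its character, judged by how far the bond changes have come, the transition state is early.

How high is it? The saddle point stands for a barrier in electronic energy above the complex of the two partners at B3LYP-D3(BJ)/def2-SVP in the gas phase that comes to 10.5 kcal/mol. With the energy taken again on the same geometries, the result is a barrier in electronic energy above the complex of the two partners at ωB97M-V/def2-TZVP//B3LYP-D3(BJ)/def2-SVP in the gas phase that comes to 11.5 kcal/mol.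

When is each new bond at the midpoint of its change? For the carbon-carbon contact, C6-C1 reaches half of its change at 58% of the stretch of the path in which the bonds change. For the nitrogen-carbon contact, N8-C4 reaches half of its change at 52% of that stretch.

Beyond the top, the same two distances and their bond orders are again the things to look at, along with the position of the energy relative to the complex. On the product side, at 75% of the stretch of the path in which the bonds change the electronic energy at B3LYP-D3(BJ)/def2-SVP in the gas phase is 2.2 kcal/mol below the complex of the two partners, with C6-C1 at 2.00 Å (bond order 0.67), N8-C4 at 1.75 Å (0.79).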